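What can be read off before any energy enters? Start with the step as drawn: `CC[N:8]=[N+:2]=[N-:5].C[C:1]#[C:6]c1ccco1>>CC[n:8]1[n:2][n:5][c:1](C)[c:6]1-c1ccco1`. On the azide, an ethyl group sits on N8, N2 stands in the middle of the chain, and N5 at the far end carries no substituent. On the alkyne, a methyl group sits on C1 and a furan ring sits on C6, bonded through the ring carbon next to the oxygen. Two bonds form, N8-C6 and N5-C1. The product has a five-membered ring in which N2 lies between N8 and N5 and C1 is bonded to C6. Each group stays on its atom: ethyl on N8, methyl on C1, furan on C6.

As drawn, from left to right, this step is a 1,3-dipolar cycloaddition of an azide to an alkyne.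

At the saddle point, the reacting atoms form a ring of five atoms. That saddle point and the minima on both sides were optimised at B3LYP-D3(BJ)/def2-SVP, and every other level here is a single point on those structures. What, then, has to be known? How far does the barrier shift on leaving the geometry's own level for B3LYP/def2-SVP? How far on leaving it for M06-2X/6-311+G(d,p)? And in which direction does each shift go?

The setting, unless another is named: electronic energy, B3LYP-D3(BJ)/def2-SVP, the gas phase, with a barrier measured from the separated molecules.

Begin with the level on the same basis set: from B3LYP-D3(BJ)/def2-SVP to B3LYP/def2-SVP//B3LYP-D3(BJ)/def2-SVP the barrier, counted from the separated molecules, rises by 7.1 kcal/mol; both barriers are in electronic energy in the gas phase. Now take the level with a different functional and a different basis set as well: from B3LYP-D3(BJ)/def2-SVP to M06-2X/6-311+G(d,p)//B3LYP-D3(BJ)/def2-SVP the barrier, counted from the separated molecules, rises by 6.1 kcal/mol; both barriers are in electronic energy in the gas phase.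

A shift is only a difference, and a sceptic wants the values themselves. What are the barriers, level by level? One set of structures, the saddle point and the minima on both sides as optimised at B3LYP-D3(BJ)/def2-SVP, gives a barrier in electronic energy above the separated molecules in the gas phase of 13.5 kcal/mol at B3LYP-D3(BJ)/def2-SVP, 20.6 kcal/mol at B3LYP/def2-SVP and 19.6 kcal/mol at M06-2X/6-311+G(d,p).

What about the two ends of the path, taken as separate, relaxed molecules? The geometry's own level assigns the step a -74.7 kcal/mol reaction energy at B3LYP-D3(BJ)/def2-SVP in the gas phase, in electronic energy, between the separate, relaxed molecules of the two sides. Next in the same sequence comes a -66.6 kcal/mol reaction energy at B3LYP/def2-SVP//B3LYP-D3(BJ)/def2-SVP in the gas phase, in electronic energy, between the separate, relaxed molecules of the two sides. The remaining entry is a -74.2 kcal/mol reaction energy at M06-2X/6-311+G(d,p)//B3LYP-D3(BJ)/def2-SVP in the gas phase, in electronic energy, between the separate, relaxed molecules of the two sides.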